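Acetamido member: `CC(=O)N[CH2:6][CH2:8][Se@@:1](C)=[O:4]>>CC(=O)N[CH:6]=[CH2:8].C[Se:1][OH:4]`

Propyl member: `CCC[CH2:6][CH2:8][Se@:1](C)=[O:4]>>CCC[CH:6]=[CH2:8].C[Se:1][OH:4]`

The two reactions shown share their class: either one, taken from left to right as drawn, is a selenoxide syn elimination.

The single change: C6 carries an acetamido group in the acetamido member and a propyl group in the propyl member, attached through nitrogen in the one and through a methylene carbon in the other. Left-hand side of each: one molecule, in which C6 bears H6 and is joined to C8, and C8 is joined to Se1, which bears a methyl group and O4. Right-hand side of each: two molecules, an alkene with the group on C6 and a methylene end at C8, and a small selenium molecule with the chain methyl, Se1, O4, H6. New on the right: the bond H6-O4, and C6-C8 rises to a double bond. Gone: H6-C6 and C8-Se1. The selenium-oxygen bond is drawn double on the left and single on the right. The changed group sits directly on C6 on both sides, an atom whose bonds change, and the selenium molecule lacks it.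

In the solvent model no structure is relaxed again: reactants and products stand as optimised in the gas phase; the level B3LYP-D3(BJ)/def2-SVP and electronic energy are common to the four reaction energies; reaction energies are ranked with their signs, the more negative being the lower, and not ranked at 1.0 kcal/mol or less apart; for both members the reaction energy is taken between the separate, relaxed molecules of the two sides, right-hand side less left-hand side. In the gas phase the acetamido member shows a reaction energy of 0.1 kcal/mol, the propyl member one of 2.8 kcal/mol; the acetamido member's reaction energy is the lower of the two, by 2.7 kcal/mol. The acetamido member has a reaction energy of 0.1 kcal/mol in a conductor-like polarizable continuum model of toluene, the propyl member one of 3.7 kcal/mol; the difference comes to 3.6 kcal/mol, and the lower value belongs to the acetamido member. Run the propyl member's reaction forwards and the acetamido member's backwards, on paper: the energy of that exchange is the propyl member's reaction energy less the acetamido member's. The step from the gas phase to the conductor-like model of toluene changes the reaction energy of the acetamido member by 0.0 kcal/mol and that of the propyl member by +0.9 kcal/mol: the difference goes from +2.7 kcal/mol to +3.6 kcal/mol, a change of 0.9 kcal/mol. For 56 pairs from 61 reactions of the class, by size, reaction energies shift by 0.4 kcal/mol in the median and differences change by 0.5 kcal/mol; eight in ten differences change by no more than 0.9 kcal/mol; a lower member is named in the gas phase in 41 pairs; in the conductor-like model of toluene that member stays lower in 39, gives way in none, and the call is too close in 2; that count includes this pair. Given a further pair from this class, the difference in the gas phase serves as the estimate in the conductor-like model of toluene, to within 0.9 kcal/mol eight times out of ten; in 39 of the 41 ranked pairs the lower member stays the same; here the difference is no steadier than a single reaction energy, whose median shift is 0.4 kcal/mol against 0.5 kcal/mol; the 0.9 kcal/mol reflects how the differences scatter, not how accurate the continuum model is. Held against that rule, this pair's difference changes by 0.9 kcal/mol, within the rule's 0.9 kcal/mol; in the gas phase as in the conductor-like model of toluene, the lower reaction energy belongs to the acetamido member.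

How often such an estimate holds was counted on some computed cases of the class; for further cases it may hold less often.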